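A first thought on seeing the structures goes to the double bond of the five-membered ring, flanked by two carbonyl groups: `COC(=O)CN1C(=O)[CH:6]=[CH:4]C1=O.FC(F)(F)[C:8](=[O:2])[O:3][OH:7]>>COC(=O)CN1C(=O)[C@@H:6]2[C@H:4](C1=O)[O:7]2.FC(F)(F)[C:8]([OH:2])=[O:3]`. As drawn, from left to right, this step is an epoxidation of an alkene by a peracid (the Prilezhaev reaction). Partner A is `COC(=O)CN1C(=O)[CH:6]=[CH:4]C1=O`, which bears C4 and C6, and partner B is `[O:2]=[C:8]([O:3][OH:7])C(F)(F)F`, which bears O2, O3, H7, O7 and C8.

How high should the barrier be? The forecaster reasoned that the two carbonyl groups would leave the alkene strongly electron poor. It reasoned that O7 would arrive as an electrophile, and that this depletion at C4 and C6 should raise the barrier noticeably. The forecaster argued that the trifluoromethyl group would push the other way by making partner B a very strong oxygen donor. It expected a weakened peroxide bond and a leaving fragment that would readily accept the proton. The forecaster concluded that the two effects should partly cancel, and that the barrier above the complex should end somewhat above that of a simple alkene with a plain peracid.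

How long should the changing bonds be at the transition state? The forecaster assumed that O7-O3 should be stretched from its resting length. The forecaster reasoned that the proton transfer would lag behind the oxygen transfer. It pictured H7 as largely bonded to O7 and only beginning to bond to O2, with H7-O2 short of a formed bond.

Where on the path should the transition state lie? The forecaster reasoned that this alkene would make oxygen delivery harder. It concluded that the carbon-oxygen bonds should be more developed than in an easy case, and that the transition state should stand in the middle of the path.

Now to the calculation, and to the saddle point itself. It carries a single imaginary frequency of 524i cm-1. Along the path the bonds change in one stage. In that mode the motion is shared out over the bonds to O7: C4-O7 makes up 46% of the stretching of the several forming and breaking bonds in the imaginary mode, and O7-O3 makes up 31% of the stretching of the several forming and breaking bonds in the imaginary mode.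

What becomes of the peroxide bond? The path takes it from O7-O3 at 1.43 Å at the reactant end of the path to O7-O3 at 1.85 Å at the transition state. The forecast of 1.86 Å for O7-O3 proved 0.01 Å too long, which counts as a hit.

And the bond that H7 makes to the carbonyl oxygen? It ends at H7-O2 at 0.98 Å at the product end of the path, and the saddle point has H7-O2 at 1.59 Å at the transition state. The forecast of 1.55 Å for H7-O2 proved 0.04 Å too short, which counts as a hit. For the proton's two neighbours, O7-H7 at the transition state, 1.02 Å, is shorter than H7-O2, 1.59 Å.

How far have the bonds come at this point? By bond order is meant the Wiberg bond order in the IAO basis, by charge the IAO charge, at B3LYP-D3(BJ)/def2-SVP. On the oxygen side, O7-O3 stands at 50% of its change in bond order at the transition state, and O7-H7 stands at 13% of its change in bond order. For the new bonds, C4-O7 stands at 49% of its change in bond order; C6-O7 stands at 27% of its change in bond order; H7-O2 stands at 14% of its change in bond order. On average the several forming and breaking bonds stand at 31% of their change in bond order. The blind forecast that the transition state would be central does not hold: this is an early transition state.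

Do the two new bonds to carbon keep pace with each other? C6-O7 at the transition state, 2.27 Å, is longer than C4-O7, 1.81 Å, and the bond order of C6-O7 at the transition state, 0.25, is smaller than that of C4-O7, 0.45. Along the path C6-O7 lags behind C4-O7. Over all the changing bonds, the saddle point comes with a synchronicity of 0.69 at the transition state.

What happens at the far end of the peroxide bond? Within partner B, the carboxyl atoms show a bond order of 1.34 for O3-C8 at the transition state and a bond order of 1.60 for C8-O2. The oxygen that stays with the acid passes from O3 with a charge of -0.12 e at the reactant end of the path to O3 with a charge of -0.29 e at the transition state.

What does it cost to bring the two partners into this shape? Unless the sentence names something else, read every energy as electronic energy at ωB97X-D/def2-SVP on geometries from B3LYP-D3(BJ)/def2-SVP in the gas phase and every barrier as measured from the complex of the two partners. The bill is split unevenly over the molecules: the electronic distortion energy of partner B at B3LYP-D3(BJ)/def2-SVP in the gas phase, 28.8 kcal/mol, is larger than that of partner A, 5.3 kcal/mol. The balance at this geometry comes out plainly: the 5.3 kcal/mol of electronic energy to distort partner A, the 28.8 kcal/mol of electronic energy to distort partner B and the electronic interaction energy of -20.0 kcal/mol between them add up to the barrier of 14.1 kcal/mol in electronic energy above the separated molecules at B3LYP-D3(BJ)/def2-SVP in the gas phase.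

What lies at the two ends of the path? Between the minima stands a reaction energy of -52.0 kcal/mol between the minima at the two ends of the path, in electronic energy at ωB97X-D/def2-SVP//B3LYP-D3(BJ)/def2-SVP in the gas phase.

That leaves the height of the pass itself. The step faces a 36.0 kcal/mol barrier above the complex of the two partners, in electronic energy at ωB97X-D/def2-SVP//B3LYP-D3(BJ)/def2-SVP in the gas phase. The blind forecast of 20.0 kcal/mol for the barrier in electronic energy above the complex of the two partners at ωB97X-D/def2-SVP//B3LYP-D3(BJ)/def2-SVP in the gas phase proved 16.0 kcal/mol too low.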